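`COc1cccc([C:1]2=[CH:8][C@H:4](C)[S:2](=O)(=O)[CH2:7]2)c1`

Bonds to track here are C4-S2 and C7-S2, which have to be broken, and C4-C8, C1-C7 and C8-C1, which change order, all in `COc1cccc([C:1]2=[CH:8][C@H:4](C)[S:2](=O)(=O)[CH2:7]2)c1>>COc1cccc([C:1](/[CH:8]=[CH:4]\C)=[CH2:7])c1.O=[S:2]=O`.

The step drawn here, read from left to right, is a cheletropic loss of sulfur dioxide from a 3-sulfolene to a diene.

Note to self: start with the reactant. It has a five-membered ring made of C1, C8, C4, S2 and C7, and the one carbon-carbon double bond in that ring is C8-C1. S2 is a sulfone sulfur: it carries two oxo oxygens and is bonded to C4 and C7. C4 is a stereocentre as drawn, bearing a methyl group and one hydrogen besides its ring bonds to S2 and C8. C7 is a methylene carbon sitting between S2 and C1. C8 bears one hydrogen. C1 bears the aryl substituent, a phenyl ring with a methoxy group meta to the point of attachment.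

Five bonds are on the list: two break and three change order. C4-S2 breaks and C7-S2 breaks in the same step, and S2 departs with both its oxygens as `O=S=O`. Neither sulfur-oxygen bond is on the list, and neither is any bond of the aryl ring or the methoxy group. C4-C8 rises to a double bond, C1-C7 rises to a double bond, and C8-C1 drops to a single bond. What remains is the open-chain diene `[CH2:7]=[C:1](/[CH:8]=[CH:4]\C)c1cccc(OC)c1`, with C7 a terminal methylene, the aryl group on C1, and the methyl group on C4 drawn cis to C1.

The geometries come from B3LYP-D3(BJ)/def2-SVP; the barriers, electronic energies in the gas phase, count from the reactant at its lowest located minimum.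

23.2 kcal/mol at B3LYP-D3(BJ)/def2-SVP, 28.7 kcal/mol at B3LYP-D3(BJ)/def2-TZVP: this step's barrier moves by +5.5 kcal/mol between the two.

Of its class 477 steps are computed alike: for them that move has a median of +5.2 kcal/mol, and eight of ten lie between +3.7 kcal/mol and +6.3 kcal/mol: this step lies inside that span.

In eight of ten or more of these steps the class's median, added to the barrier at B3LYP-D3(BJ)/def2-SVP, gave the barrier at B3LYP-D3(BJ)/def2-TZVP to within 1.5 kcal/mol: on a next step of the class computed alike allow for that much.

On this step itself 23.2 kcal/mol with the median added gives 28.4 kcal/mol, 0.3 kcal/mol from the 28.7 kcal/mol at B3LYP-D3(BJ)/def2-TZVP: within that allowance. B3LYP-D3(BJ)/def2-TZVP puts this step's barrier too low: on the same geometries ωB97M-V/def2-TZVP gives 37.9 kcal/mol.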